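`C=C/[CH:2]=[N+:3](/C)[O-:1].C/[CH:7]=[CH:6]/CO>>C=C[C@H:2]1[N:3](C)[O:1][C@@H:7](C)[C@@H:6]1CO`

`C=C/[CH:2]=[N+:3](/C)[O-:1].CO/[CH:6]=[CH:7]/C>>C=C[C@H:2]1[N:3](C)[O:1][C@@H:7](C)[C@@H:6]1OC`

Read from left to right, both reactions drawn here are of one class: each is a 1,3-dipolar cycloaddition of a nitrone to an alkene.

One swap separates the two structures: the group on C6. The hydroxymethyl member has a methylene carbon there, carrying a hydroxyl; the methoxy member has an oxygen there, carrying a methyl. Everything else is shared. The nitrone is the same molecule in both: C2 double-bonded to N3, N3 formally positive and carrying a methyl group, O1 on N3 and formally negative, a vinyl group on C2. The alkene partner has its double bond between C6 and C7, with a methyl group on C7 and the varied group on C6, trans across that bond. Note to self on the bonds, same for both members: C2-C6 forms and O1-C7 forms. C2-N3 drops to a single bond, and so does C6-C7. No bond breaks outright in the drawing. The varied group sits directly on a reacting atom: C6 is one end of the new bond C2-C6. Each product is a saturated ring of five atoms, in the sequence O1, N3, C2, C6, C7. Its substituents: methyl on N3, vinyl on C2, methyl on C7, and on C6 the hydroxymethyl group or the methoxy group. C2, C6 and C7 are stereocentres, each drawn with a defined configuration.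

No lower barrier is named where the two lie within 1.0 kcal/mol; one set of geometries, from B3LYP-D3(BJ)/def2-SVP, serves both levels; the zero of both barriers is the separated molecules; all barriers here are electronic energies in the gas phase. At B3LYP-D3(BJ)/def2-SVP the calculation gives 11.0 kcal/mol for the hydroxymethyl member and 13.8 kcal/mol for the methoxy member; between the two lies a gap of 2.8 kcal/mol, the hydroxymethyl member being the lower. The barriers at ωB97M-V/def2-TZVP are 16.3 kcal/mol for the hydroxymethyl member and 18.4 kcal/mol for the methoxy member: the hydroxymethyl member has the lower barrier, by 2.1 kcal/mol. The hydroxymethyl member's barrier moves by +5.3 kcal/mol from B3LYP-D3(BJ)/def2-SVP to ωB97M-V/def2-TZVP, the methoxy member's by +4.6 kcal/mol; the gap between the two, counted as the methoxy member's barrier less the hydroxymethyl member's, changes from +2.8 kcal/mol to +2.1 kcal/mol, by 0.7 kcal/mol. Over 340 counted pairs, made of 432 reactions of this class, by size, the median move is 5.3 kcal/mol for a barrier and 0.6 kcal/mol for a gap, and eight gaps of ten move by 1.0 kcal/mol or less; 249 of the pairs have a gap that is called at B3LYP-D3(BJ)/def2-SVP: at ωB97M-V/def2-TZVP the order is kept in 214 of these, turned round in 1 and too close to call in 34; this pair is one of those counted. Should a further pair of this class come up, the gap at ωB97M-V/def2-TZVP is estimated as the gap at B3LYP-D3(BJ)/def2-SVP, plus or minus 1.0 kcal/mol in eight cases of ten; a barrier by itself moves by 5.3 kcal/mol in the median, at least twice as far as a gap (0.6 kcal/mol); how true either level is lies outside these numbers. This pair's own move of the gap, 0.7 kcal/mol, lies within the 1.0 kcal/mol that covers eight cases of ten; the hydroxymethyl member has the lower barrier at B3LYP-D3(BJ)/def2-SVP and at ωB97M-V/def2-TZVP alike: the order holds.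

How often such an estimate holds was counted on some computed cases of the class; for further cases it may hold less often.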